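For `CC(=O)O[C:7](/[CH:3]=[CH:4]/CCC[CH:8]=[CH2:2])=[CH2:1]>>CC(=O)O[C:7]1=[CH:3][C@H:4]2CCC[C@H:8]2[CH2:2][CH2:1]1`, how high is the barrier, and how much does that number depend on the level of theory?

Start with the bonds that have to change. Two bonds form, C4-C8 and C1-C2. C4-C3, C7-C1 and C8-C2 each drop to a single bond, and C3-C7 rises to a double bond. Read the left side and you find C1, C7, C3 and C4 strung along a chain of alternating double and single bonds, with a separate double bond between C8 and C2. A tether of three methylene groups links C4 to C8, and the ester group stays on C7. On the right side, C7, C3, C4, C8, C2 and C1 make a six-membered ring, and C4 and C8 share a five-membered ring with the three methylene groups. As drawn, from left to right, this step is an intramolecular Diels-Alder reaction. At the saddle point the ring fusion is cis.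

The saddle point and the minima on both sides were optimised at B3LYP-D3(BJ)/def2-SVP, and each other level here is a single point on those structures. That leaves some open questions. How high is the saddle point at the level of the optimisation? What barrier does each other level give? What reaction energy comes with each level? And how large is each shift against the first barrier?

For what comes next, unless something else is named, an energy here is an electronic energy at B3LYP-D3(BJ)/def2-SVP in the gas phase, and a barrier is counted from the reactant at its lowest located minimum. To reach the saddle point, the reactant has to cross a barrier of 20.2 kcal/mol in electronic energy above the reactant at its lowest located minimum at B3LYP-D3(BJ)/def2-SVP in the gas phase. Taking the basis set first, on those geometries the step has a barrier of 19.5 kcal/mol in electronic energy above the reactant at its lowest located minimum at B3LYP-D3(BJ)/6-31G(d)//B3LYP-D3(BJ)/def2-SVP in the gas phase. The next single point carries a barrier of 22.2 kcal/mol in electronic energy above the reactant at its lowest located minimum at M06-2X/6-31G(d)//B3LYP-D3(BJ)/def2-SVP in the gas phase. Another one brings a barrier of 18.4 kcal/mol in electronic energy above the reactant at its lowest located minimum at PBE0-D3(BJ)/def2-SVP//B3LYP-D3(BJ)/def2-SVP in the gas phase. The last two single points bring a barrier of 25.5 kcal/mol in electronic energy above the reactant at its lowest located minimum at ωB97X-D/6-311+G(d,p)//B3LYP-D3(BJ)/def2-SVP in the gas phase and a barrier of 26.3 kcal/mol in electronic energy above the reactant at its lowest located minimum at ωB97X-D/def2-TZVP//B3LYP-D3(BJ)/def2-SVP in the gas phase.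

Now the reaction energies, in the same order of levels. The step carries a -37.4 kcal/mol reaction energy in electronic energy between the separate, relaxed molecules of the two sides at B3LYP-D3(BJ)/def2-SVP in the gas phase. Beside it stands a -38.3 kcal/mol reaction energy in electronic energy between the separate, relaxed molecules of the two sides at B3LYP-D3(BJ)/6-31G(d)//B3LYP-D3(BJ)/def2-SVP in the gas phase. Then come a -43.5 kcal/mol reaction energy in electronic energy between the separate, relaxed molecules of the two sides at M06-2X/6-31G(d)//B3LYP-D3(BJ)/def2-SVP in the gas phase and a -47.8 kcal/mol reaction energy in electronic energy between the separate, relaxed molecules of the two sides at PBE0-D3(BJ)/def2-SVP//B3LYP-D3(BJ)/def2-SVP in the gas phase. The last two single points bring a -41.8 kcal/mol reaction energy in electronic energy between the separate, relaxed molecules of the two sides at ωB97X-D/6-311+G(d,p)//B3LYP-D3(BJ)/def2-SVP in the gas phase and a -40.7 kcal/mol reaction energy in electronic energy between the separate, relaxed molecules of the two sides at ωB97X-D/def2-TZVP//B3LYP-D3(BJ)/def2-SVP in the gas phase.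

What remains is the size of each shift, again in the same order. Set against B3LYP-D3(BJ)/def2-SVP, B3LYP-D3(BJ)/6-31G(d)//B3LYP-D3(BJ)/def2-SVP moves the barrier, counted from the reactant at its lowest located minimum, by 0.8 kcal/mol, which counts as about the same, both in electronic energy in the gas phase. Next, set against B3LYP-D3(BJ)/def2-SVP, M06-2X/6-31G(d)//B3LYP-D3(BJ)/def2-SVP raises the barrier, counted from the reactant at its lowest located minimum, by 2.0 kcal/mol, both in electronic energy in the gas phase. Turning to the following single point, set against B3LYP-D3(BJ)/def2-SVP, PBE0-D3(BJ)/def2-SVP//B3LYP-D3(BJ)/def2-SVP lowers the barrier, counted from the reactant at its lowest located minimum, by 1.8 kcal/mol, both in electronic energy in the gas phase. For the pair at the end, set against B3LYP-D3(BJ)/def2-SVP, ωB97X-D/6-311+G(d,p)//B3LYP-D3(BJ)/def2-SVP raises the barrier, counted from the reactant at its lowest located minimum, by 5.3 kcal/mol, both in electronic energy in the gas phase. Finally, set against B3LYP-D3(BJ)/def2-SVP, ωB97X-D/def2-TZVP//B3LYP-D3(BJ)/def2-SVP raises the barrier, counted from the reactant at its lowest located minimum, by 6.1 kcal/mol, both in electronic energy in the gas phase.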